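`CC(=O)N(C)[C:5](=[CH2:3])[CH2:9][O:8][C:6]#[N:7]`

A: The bonds to make and break are these: N7-C3 forms and O8-C9 breaks, in `CC(=O)N(C)[C:5](=[CH2:3])[CH2:9][O:8][C:6]#[N:7]>>CC(=O)N(C)[C:5]([CH2:3][N:7]=[C:6]=[O:8])=[CH2:9]`.

B: Read the rest off the drawing, then.

A: On the left, C5 carries the amide nitrogen, which bears a methyl and an acetyl group. C5 is doubly bonded to the methylene C3 and singly bonded to the methylene C9. C9 holds O8, O8 holds C6, and C6 is triply bonded to N7. On the right, C3 carries N7. C9-C5 rises to a double bond, C5-C3 drops to a single bond, and C6-O8 rises to a double bond. N7-C6 is a triple bond on the left and a double bond on the right.

B: So C6 stays bonded to both O8 and N7, and the chain C3, C5, C9, O8, C6, N7 has its two ends joined by the new bond.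

A: That chain makes the ring: the reacting atoms form a ring of six atoms at the transition state.

B: As drawn, from left to right, this step is a [3,3]-sigmatropic rearrangement of an allylic cyanate or thiocyanate to an isocyanate or isothiocyanate.

A: Now the terms of the calculation. Here the level is B3LYP-D3(BJ)/def2-SVP in the gas phase, energies are told in electronic energy and a barrier is measured from the minimum at the reactant end of the path, save where something else is named. The charges are IAO charges and the bond orders are of Wiberg's kind, in the IAO basis.

B: Then follow the path, and start with N7 and C3, then O8 and C9.

A: In the calculation, at 4% of the stretch of the path in which the bonds change, the electronic energy at B3LYP-D3(BJ)/def2-SVP in the gas phase is 7.8 kcal/mol above the minimum at the reactant end of the path, with N7-C3 at 2.77 Å (bond order 0.02), O8-C9 at 1.57 Å (0.76).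

B: Where does the transition state lie?

A: The transition state comes at 38% of the stretch of the path in which the bonds change.

B: How high is it?

A: The calculation gives a barrier that comes to 17.0 kcal/mol in electronic energy above the minimum at the reactant end of the path at B3LYP-D3(BJ)/def2-SVP in the gas phase. Beside it stands a barrier that comes to 21.2 kcal/mol in electronic energy above the minimum at the reactant end of the path at ωB97M-V/def2-TZVP//B3LYP-D3(BJ)/def2-SVP in the gas phase.

B: Is that point early or late on the way?

A: Early or late is judged here by the bond orders: on average the two forming and breaking bonds have come 41% of their way at the transition state (early under 40%, late over 60%), which makes it central; the place on the way, in per cent of the stretch, is a second measure.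

B: Do N7-C3 and O8-C9 change together or one after the other?

A: Along the path N7-C3 lags behind O8-C9. O8-C9 has made half of its change by 29% of the stretch of the path in which the bonds change, and N7-C3 has made half of its change by 64% of that stretch.

B: Which of the two has come further at the transition state?

A: At the transition state, O8-C9 is further along than N7-C3. The path has a single stage.

B: Follow N7 and O8 further on.

A: Along the same path, at 98% of the stretch of the path in which the bonds change, the electronic energy at B3LYP-D3(BJ)/def2-SVP in the gas phase is 10.9 kcal/mol below the minimum at the reactant end of the path, with N7-C3 at 1.53 Å (bond order 0.88), O8-C9 at 2.72 Å (0.01). From the point at 98% of that stretch the energy has 14.9 kcal/mol yet to fall to the minimum at the product end of the path. The calculation finds a reaction energy that comes to -25.8 kcal/mol in electronic energy between the minima at the two ends of the path at B3LYP-D3(BJ)/def2-SVP in the gas phase.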